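`CC[CH:3]=[C:9]=O.Fc1cc(F)cc([CH:7]=[O:4])c1`

Two bonds have to be made, and none is broken outright. C3-C7 forms, joining the carbon that carries the ethyl group in `CC[CH:3]=[C:9]=O` to the aldehyde carbon of `Fc1cc(F)cc([CH:7]=[O:4])c1`. C9-O4 forms as well, joining the carbonyl carbon of the first molecule to the aldehyde oxygen of the second. C3-C9 drops to a single bond, and C7-O4 drops to a single bond. The atoms C3, C9, O4 and C7 then make up the four-membered ring of `CC[C@@H]1C(=O)O[C@@H]1c1cc(F)cc(F)c1`.

What has to be known before any number is read? First, where the geometries come from. The saddle point and the minima on both sides were optimised at B3LYP-D3(BJ)/def2-SVP in the gas phase, and every other level named here is a single point on those geometries. Then come the open questions. How high is the barrier to this saddle point? How far does the number differ from one level to the next, and in which direction? What follows is electronic energy at B3LYP-D3(BJ)/def2-SVP in the gas phase wherever nothing else is named, with each barrier counted from the separated molecules.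

Begin with the single point that keeps the basis set of the optimisation. What does it do to the barrier? In electronic energy in the gas phase, the change from B3LYP-D3(BJ)/def2-SVP to B3LYP/def2-SVP//B3LYP-D3(BJ)/def2-SVP raises the barrier, counted from the separated molecules, by 6.5 kcal/mol. The next single point keeps the functional of the optimisation and takes another basis set. Which way does this one go, and how far? In electronic energy in the gas phase, the change from B3LYP-D3(BJ)/def2-SVP to B3LYP-D3(BJ)/6-31G(d)//B3LYP-D3(BJ)/def2-SVP lowers the barrier, counted from the separated molecules, by 1.3 kcal/mol. Two other functionals remain, and these two share a basis set that differs from the one used for the optimisation. What does the first of them do? In electronic energy in the gas phase, the change from B3LYP-D3(BJ)/def2-SVP to M06-2X/def2-TZVP//B3LYP-D3(BJ)/def2-SVP raises the barrier, counted from the separated molecules, by 5.7 kcal/mol. And the second? In electronic energy in the gas phase, the change from B3LYP-D3(BJ)/def2-SVP to ωB97X-D/def2-TZVP//B3LYP-D3(BJ)/def2-SVP raises the barrier, counted from the separated molecules, by 6.9 kcal/mol.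

A shift is only a difference, and a sceptic also wants the heights themselves, level by level. What are they? The barrier in electronic energy above the separated molecules in the gas phase, always with the saddle point and the minima on both sides as optimised at B3LYP-D3(BJ)/def2-SVP, comes to 19.0 kcal/mol at B3LYP-D3(BJ)/def2-SVP, 25.5 kcal/mol at B3LYP/def2-SVP, 17.7 kcal/mol at B3LYP-D3(BJ)/6-31G(d), 24.7 kcal/mol at M06-2X/def2-TZVP and 25.8 kcal/mol at ωB97X-D/def2-TZVP.

One question is left, and it concerns the far end of the step. What energy separates `CC[C@@H]1C(=O)O[C@@H]1c1cc(F)cc(F)c1` from the two molecules it is made of? The calculation finds a reaction energy of -31.1 kcal/mol in electronic energy between the separate, relaxed molecules of the two sides at B3LYP-D3(BJ)/def2-SVP in the gas phase. Beside it stands a reaction energy of -24.3 kcal/mol in electronic energy between the separate, relaxed molecules of the two sides at B3LYP/def2-SVP//B3LYP-D3(BJ)/def2-SVP in the gas phase. Then comes a reaction energy of -31.8 kcal/mol in electronic energy between the separate, relaxed molecules of the two sides at B3LYP-D3(BJ)/6-31G(d)//B3LYP-D3(BJ)/def2-SVP in the gas phase. Another single point brings a reaction energy of -30.7 kcal/mol in electronic energy between the separate, relaxed molecules of the two sides at M06-2X/def2-TZVP//B3LYP-D3(BJ)/def2-SVP in the gas phase. The series closes with a reaction energy of -31.8 kcal/mol in electronic energy between the separate, relaxed molecules of the two sides at ωB97X-D/def2-TZVP//B3LYP-D3(BJ)/def2-SVP in the gas phase.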